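On seeing `[H]/N=[C:9]1\[O:4][C:3](=[O:7])[CH:2]=[CH:6]1`, the forecaster thought of a ring that would come apart in one step into three small closed-shell molecules. The drawn structures give the frame for that thought. The reactant is a ring of five atoms, C9, O4, C3, C2 and C6, with an imino group on C9 and the carbonyl oxygen O7 on C3. On the product side stand `[O+:7]#[C-:3]`, `[CH:2]#[CH:6]` and `N=[C:9]=[O:4]`. Three ring bonds are involved: C2-C3 breaks, C9-C6 breaks, and C3-O4 breaks. The whole step is `[H]/N=[C:9]1\[O:4][C:3](=[O:7])[CH:2]=[CH:6]1>>[O+:7]#[C-:3].[CH:2]#[CH:6].N=[C:9]=[O:4]`.

The forecaster reasoned that the conjugation of the ring and three ring bonds would all have to be given up. It reasoned that the multiple bonds of the products should repay only a part of that cost. A barrier of the kind met in thermal ring fragmentations was therefore expected. The forecaster judged C3-O4 to be the weakest of the three bonds. It reasoned that the lone pairs of O4 would assist the break by building a double bond toward C9, and, mistakenly, that O7 would take up electron density as C3 leaves; in fact O7 donates a lone pair to C3 as carbon monoxide forms. This bond was therefore expected to be the most stretched at the saddle point. The forecaster thought that C9-C6 should be stretched by a smaller amount. The forecaster concluded that so much bond loosening, set against a costly reaction, should give a transition state that looks like the products.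

The geometry comes next. In the reactant the calculation gives C3-O4 measuring 1.42 Å in the reactant as the data set optimised it and C9-C6 measuring 1.47 Å. At the saddle point it gives C2-C3 at 2.28 Å and C9-C6 at 2.04 Å and C3-O4 at 2.24 Å at the transition state. A word on definitions is needed here: by bond order is meant the Wiberg bond order in the IAO basis, by charge the IAO charge, at B3LYP-D3(BJ)/def2-SVP on the data set's geometries. On how far each of these two bonds has come: C3-O4 has made 84% of its change in bond order at the transition state, and C9-C6 has made 66% of its change in bond order. Set side by side, C3-O4 is further along than C9-C6 at the transition state. For the three as a group, the three breaking bonds have made 76% of their change in bond order on average at the transition state. The calculation also gives a synchronicity of 0.94 at the transition state. The bonds that stay are described by a C3-O7 bond order of 2.44 at the transition state, a C6-C2 bond order of 2.51 and a C9-O4 bond order of 1.69.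

The question of height remains, and for it a convention is needed: barriers are counted from the reactant as the data set optimised it; unless something else is named they are given in enthalpy, in the gas phase, at B97-D3/def2-mSVP. The energies at B97-D3/def2-mSVP are those of the data set of Grambow, Pattanaik and Green; the set checked that the motion of the imaginary mode fits the bonds that change and reports no path followed down from the saddle point; bond orders, charges and any energy named at B3LYP-D3(BJ)/def2-SVP are ours, on the data set's geometries. The calculation gives a barrier of 87.4 kcal/mol in enthalpy at B97-D3/def2-mSVP in the gas phase (above the reactant as the data set optimised it). Between the two sides it gives a reaction energy of 47.7 kcal/mol in enthalpy at B97-D3/def2-mSVP in the gas phase (between the two sides as the data set optimised them). For the back reaction there remains a 39.7 kcal/mol reverse barrier in enthalpy at B97-D3/def2-mSVP in the gas phase (above the products as the data set optimised them together, as one complex).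

The verdicts can now be taken item by item. On the height: the blind forecast of 63.0 kcal/mol for the barrier in enthalpy at B97-D3/def2-mSVP in the gas phase (above the reactant as the data set optimised it) came out 24.4 kcal/mol too low. On the carbon-oxygen bond of the ring: the blind forecast of 2.20 Å for C3-O4 at the transition state came out 0.04 Å too short, which counts as a hit. On the carbon-carbon bond next to the imino group: the forecast of 1.95 Å for C9-C6 came out 0.09 Å too short, which counts as a hit. On the look of the saddle point: the blind forecast that the transition state would be late holds: the transition state is late.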